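Start with what is drawn. The substrate `N#C[CH2:2][Br:1]` has a methylene carbon, C2, that carries two hydrogens, the bromine Br1 and a cyano group. The other partner is a free bromide ion, `[Br-:5]`. In the step the bond Br5-C2 forms and the bond C2-Br1 breaks. What comes out is again a bromoacetonitrile molecule and a bromide ion, with the two bromine labels swapped.

The forecaster reasoned that entering and leaving group are the same element, so that the two sides should lie at the same energy. For the barrier, the forecaster argued that the neighbouring cyano group would take up electron density at the saddle point and would make the substitution easier than at a plain alkyl bromide. It reasoned that a primary carbon with two hydrogens should offer an open approach from the rear. The forecaster thought that bromide, as a soft nucleophile and a good leaving group, would also help. Against this, the forecaster expected the polar medium to stabilise the compact free anion better than the spread-out charge of the saddle point, which would push the barrier up.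

Now to the energies, and the convention comes with them: barriers are counted from the separated molecules; the geometries were optimised in that medium too; unless something else is named they are given in electronic energy, in a conductor-like polarizable continuum model of acetonitrile, at ωB97M-V/def2-TZVP//B3LYP-D3(BJ)/ma-def2-SVP (with p functions on hydrogen). For the balance between the two sides, the blind forecast of 0.0 kcal/mol for the reaction energy in electronic energy between the separate, relaxed molecules of the two sides at ωB97M-V/def2-TZVP//B3LYP-D3(BJ)/ma-def2-SVP (with p functions on hydrogen) in a conductor-like polarizable continuum model of acetonitrile was exactly right, which counts as a hit. The climb to the saddle point comes out as an 18.5 kcal/mol barrier in electronic energy above the separated molecules at ωB97M-V/def2-TZVP//B3LYP-D3(BJ)/ma-def2-SVP (with p functions on hydrogen) in a conductor-like polarizable continuum model of acetonitrile. The blind forecast of 12.0 kcal/mol for the barrier in electronic energy above the separated molecules at ωB97M-V/def2-TZVP//B3LYP-D3(BJ)/ma-def2-SVP (with p functions on hydrogen) in a conductor-like polarizable continuum model of acetonitrile was 6.5 kcal/mol too low.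

That is one way of quoting this saddle point, and there are others. With vibrations counted in, going from electronic energy to electronic energy with zero-point energy at B3LYP-D3(BJ)/ma-def2-SVP (with p functions on hydrogen) in a conductor-like polarizable continuum model of acetonitrile moves the barrier, counted from the separated molecules, by 0.6 kcal/mol, which counts as about the same. One kind of energy onward, going from electronic energy to enthalpy at B3LYP-D3(BJ)/ma-def2-SVP (with p functions on hydrogen) in a conductor-like polarizable continuum model of acetonitrile moves the barrier, counted from the separated molecules, by 0.9 kcal/mol, which counts as about the same. The free energy is a different matter: the calculation gives a 25.2 kcal/mol barrier in free energy (harmonic, 1 atm) above the separated molecules at ωB97M-V/def2-TZVP//B3LYP-D3(BJ)/ma-def2-SVP (with p functions on hydrogen) in a conductor-like polarizable continuum model of acetonitrile. With the soft vibrations handled differently one finds a 25.3 kcal/mol barrier in free energy (low modes after Grimme, 1 atm) above the separated molecules at ωB97M-V/def2-TZVP//B3LYP-D3(BJ)/ma-def2-SVP (with p functions on hydrogen) in a conductor-like polarizable continuum model of acetonitrile. The standard state of a free energy says at which agreed concentration or pressure every species is taken, and for dissolved species the usual choice is a molar concentration in place of a gas pressure. On that footing the computed value is a 23.3 kcal/mol barrier in free energy (harmonic, 1 M) above the separated molecules at ωB97M-V/def2-TZVP//B3LYP-D3(BJ)/ma-def2-SVP (with p functions on hydrogen) in a conductor-like polarizable continuum model of acetonitrile.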